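Look at what is drawn before we calculate anything: `c1ccc(cc1)-c1cc(NCc2cnccc2)n2c(n1)c([C:6]#[CH:5])cn2.C1(CCCCC1)[N:3]=[N+:4]=[N-:1]>>[n:4]1[n:1][c:6](-c2cnn3c(cc(nc23)-c2ccccc2)NCc2cccnc2)[cH:5][n:3]1C1CCCCC1`. On the left you have the substrate, whose fused ring system carries the alkyne through C6, with C5 as the terminal carbon. Beside it stands the cyclohexyl azide, a chain of N3, N4 and N1, with the cyclohexyl ring on N3. What is new on the right? C5-N3 and C6-N1 are new bonds, and N4 sits between N3 and N1 in the ring of the product. The reaction is a cycloaddition of an azide to a terminal alkyne that gives the 1,4-triazole.

Now put yourself in the place of someone who has only this drawing. The forecaster saw the structures, the bonds that change, the method and what was asked, but no number. How high should the barrier be? The forecaster reasoned that much of it would be the cost of bending both partners. The forecaster argued that the alkyl azide carried no activating group and that the fused ring offered no strong polarisation. It expected a barrier close to that of ordinary unactivated azide and alkyne pairs. The forecaster also reasoned that dispersion contact between the cyclohexyl group and the flat ring system should lower the value.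

And the two forming bonds? The forecaster pictured C5-N3 as the shorter of them and C6-N1 as the longer. It reasoned that the terminal carbon C5 could approach N3 closely despite the cyclohexyl group. It thought that conjugation with the aromatic ring should make C6 lag in bonding to N1. It also judged that the reach of the terminal nitrogen would favour a looser contact.

Now turn to the calculation. The origin of both geometries and energies is OrbMol v2 (a neural network potential). The potential stands in for ωB97M-V with def2-TZVPD. Energies and geometries both carry a correction from a small network trained on similar steps at the potential's target DFT level. One convention from here on: counting starts at the isolated molecules, in gas-phase electronic energy.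

So how high is it? The calculation arrives at an activation barrier of 18.4 kcal/mol. The blind guess of 18.0 kcal/mol for the barrier came out 0.4 kcal/mol too low. And the two sides of the equation? Between them you find a reaction energy that comes to -78.6 kcal/mol between the separate, relaxed molecules of both sides. The barrier belongs to one initial conformer.

Next, the bonds themselves. GFN2-xTB supplied both the charges and the Wiberg bond orders. What do the new bonds look like at the saddle point? You see C5-N3 with a bond order of 0.29 in the transition structure and C6-N1 with a bond order of 0.26. The bonds inherited from the two partners appear as C5-C6 with a bond order of 2.50, N3-N4 with a bond order of 1.46 and N4-N1 with a bond order of 2.08.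

What about distances? In the product you find C5-N3 of length 1.35 Å at the product end and a C6-N1 distance of 1.36 Å at the end of the path. Now go to the transition state, where the optimised structure has a C5-N3 length of 2.07 Å at the transition state. The forecast of 2.14 Å for C5-N3 came out 0.07 Å too long. What of the other new bond? C6-N1 in the transition state, 2.19 Å, is longer than C5-N3, 2.07 Å. The blind guess of 2.26 Å for C6-N1 at the transition state came out 0.07 Å too long.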